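A: Start with what is drawn in `C[C:1](O)([OH:9])[O:4][C:6](C)(O)[CH3:3]`. C1 carries a methyl group, a hydroxyl group, the hydroxyl oxygen O9 with its hydrogen H9, and the bridging oxygen O4. C6 sits on the other side of O4 and carries a hydroxyl group and two methyl groups, one of which is C3.

B: And the products?

A: Two molecules of `CC(=O)O` and one of `C`. The whole change is `C[C:1](O)([OH:9])[O:4][C:6](C)(O)[CH3:3]>>C[C:1](O)=[O:9].C[C:6](O)=[O:4].[CH4:3]`.

B: Then name the bonds.

A: O9-H9 breaks and C3-H9 forms, which hands the hydrogen to the methyl carbon. C6-C3 breaks and sets that methyl group free as methane. C1-O4 breaks and splits the bridge. C1-O9 rises to a double bond, and C6-O4 rises to a double bond, giving the two acid carbonyl groups.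

B: Trace the atoms round: H9, O9, C1, O4, C6, C3, and back to H9.

A: Yes, the reacting atoms form a ring of six atoms at the transition state.

B: My questions, then. Does the path have one stage or several? Where on it does the transition state lie? How high is it? And how do the new bond to hydrogen and the bridge bond compare at the top?

A: On the stages, the path runs in one stage. Two conventions are needed for the rest: bond orders are Wiberg bond orders in the IAO basis, and what follows is electronic energy at B3LYP-D3(BJ)/def2-SVP in the gas phase wherever nothing else is named, with each barrier counted from the minimum at the reactant end of the path.

B: Go to the top of the path and look at H9 between O9 and C3, and at the two bonds around C6 and O4.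

A: There, at 42% of the stretch of the path in which the bonds change the electronic energy at B3LYP-D3(BJ)/def2-SVP in the gas phase is 56.3 kcal/mol above the minimum at the reactant end of the path, with C3-H9 at 1.39 Å (bond order 0.41), O9-H9 at 1.24 Å (0.42), C1-O4 at 1.64 Å (0.61), C6-C3 at 2.16 Å (0.38).

B: Is that point the saddle itself?

A: It is; the transition state lies at 42% of the stretch of the path in which the bonds change. In terms of the bonds, judged by how far the bond changes have come, the transition state is central.

B: And my pair of bonds?

A: The calculation finds that at the transition state, C3-H9 and C1-O4 are about equally far along.

B: Give each bond its own midpoint as well.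

A: For the hydrogen, O9-H9 is half changed at 42% of the stretch of the path in which the bonds change, and C3-H9 is half changed at 43% of that stretch. For the heavy atoms, C6-C3 is half changed at 38% of that stretch, and C1-O4 is half changed at 50% of that stretch.

B: Now the height as a single figure.

A: The optimised path has a barrier of 56.3 kcal/mol in electronic energy above the minimum at the reactant end of the path at B3LYP-D3(BJ)/def2-SVP in the gas phase. Single points on the same geometries give a barrier of 61.9 kcal/mol in electronic energy above the minimum at the reactant end of the path at ωB97M-V/def2-TZVP//B3LYP-D3(BJ)/def2-SVP in the gas phase.

B: What remains is the product end. What to look at there is the distance from the methane carbon to C6, the distance across the split bridge, and where the energy stands relative to the start.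

A: Close to the end, at 99% of the stretch of the path in which the bonds change the electronic energy at B3LYP-D3(BJ)/def2-SVP in the gas phase is 0.8 kcal/mol below the minimum at the reactant end of the path, with C3-H9 at 1.09 Å (bond order 0.93), O9-H9 at 1.90 Å (0.04), C1-O4 at 2.12 Å (0.11), C6-C3 at 2.78 Å (0.01).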